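Which bonds change between the named atoms in the step `CN=[C:8]=[N:2]C1OCCO1.C[C:9](=[O:4])[OH:3]>>C/N=[C:8](/[NH:2]C1OCCO1)[O:4][C:9](C)=[O:3]`, and what stands at those atoms?

C8 of the carbodiimide is double-bonded to N2 and to a second nitrogen that carries a methyl group. N2 also bears a ring carbon flanked by two oxygens. That carbon and its two oxygens belong to a ring of five atoms, closed by two methylene groups. In the acid, C9 bears a methyl group, the carbonyl oxygen O4 and the hydroxyl oxygen O3, and H3 stands on O3.

The step drawn here, read from left to right, is an addition of a carboxylic acid to a carbodiimide over a ring of six, giving the O-acylisourea.

H3 passes from O3 to N2: O3-H3 breaks and N2-H3 forms. C8-O4 forms at the carbon of the carbodiimide, and N2-C8 drops to a single bond. On the acid's side, C9-O3 rises to a double bond and O4-C9 drops to a single bond. In the product, O4 bridges C8 and C9, and C8 bears two nitrogens and one oxygen.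

All barriers rest on electronic energies from B3LYP-D3(BJ)/def2-SVP; nothing was optimised in a solvent model: the gas-phase geometries are kept, and the energy in such a model is computed on them as they are; as its zero a barrier has the separated molecules. From a conductor-like polarizable continuum model of acetonitrile to the SMD (solvation model based on density) continuum model of acetonitrile this step's barrier goes from 4.3 kcal/mol to 5.4 kcal/mol: the change of model shifts the barrier by +1.1 kcal/mol. In the class as counted, 47 steps, eight of ten shifts lie from +0.6 kcal/mol to +1.2 kcal/mol, around a median of +0.9 kcal/mol; this step, itself counted, lies within that span. Turning to a further step of this class, the class's rule gives that step's barrier in the SMD model of acetonitrile as the one in the conductor-like model of acetonitrile plus 0.9 kcal/mol; the margin on that is 0.3 kcal/mol, the span's greatest distance from the median; that margin is on the change of model alone. This step's barrier by the rule is 4.3 kcal/mol plus 0.9 kcal/mol, which is 5.2 kcal/mol; computed in the SMD model of acetonitrile, the barrier is 5.4 kcal/mol; the two lie 0.2 kcal/mol apart, inside the margin; without the 0.9 kcal/mol of the rule the gap is 1.1 kcal/mol. For steps of this kind the more reliable ωB97M-V/def2-TZVP puts the gas-phase barrier about 6 kcal/mol higher than B3LYP-D3(BJ)/def2-SVP does.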